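`[H]/[N:6]=[NH+:9]/[C-:2](C)C.C[C:3](C)=[CH2:4]`

Two bonds have to be made here: C2-C4 forms and C3-N6 forms, and no bond of the drawn structures has to be broken outright. The whole step is `[H]/[N:6]=[NH+:9]/[C-:2](C)C.C[C:3](C)=[CH2:4]>>C[C:3]1(C)[NH:6][NH:9][C:2](C)(C)[CH2:4]1`. In `[H]/[N:6]=[NH+:9]/[C-:2](C)C` the carbon C2 carries a formal negative charge and two methyl groups, its neighbour N9 carries a formal positive charge, and N6 stands at the other end of the three-atom chain. In `C[C:3](C)=[CH2:4]` the carbon C3 bears two methyl groups and C4 is a methylene end. C2 joins C4 and N6 joins C3, so a ring closes. The product `C[C:3]1(C)[CH2:4][C:2](C)(C)[NH:9][NH:6]1` is a five-membered ring as drawn, with the two nitrogen atoms side by side. C3-C4 and N6-N9 each drop to a single bond, and C2-N9 is drawn as a single bond in the product.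

What has to be known before any height is quoted? It is the setting of the energies and the origin of the structures. The convention comes once: energies are given in electronic energy at B3LYP-D3(BJ)/def2-SVP in the gas phase, unless something else is named, and a barrier is counted from the separated molecules. The saddle point and the minima on both sides were optimised at B3LYP-D3(BJ)/def2-SVP; each other level is a single point on those structures.

How high is the barrier at each level, and how far does each of the other three numbers stand from that of the geometry's own level? For this saddle point, the barrier in electronic energy above the separated molecules in the gas phase, always with the saddle point and the minima on both sides as optimised at B3LYP-D3(BJ)/def2-SVP, comes to 4.8 kcal/mol at B3LYP-D3(BJ)/def2-SVP, 14.1 kcal/mol at B3LYP/def2-SVP, 9.9 kcal/mol at M06-2X/def2-TZVP and 9.3 kcal/mol at ωB97M-V/def2-TZVP.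

Now the distances from the geometry's own level, in the same order of levels. The same functional and basis set without the added term is taken at the start: set against B3LYP-D3(BJ)/def2-SVP, B3LYP/def2-SVP//B3LYP-D3(BJ)/def2-SVP raises the barrier, counted from the separated molecules, by 9.3 kcal/mol, both in electronic energy in the gas phase. Next comes the level with another functional and another basis set: set against B3LYP-D3(BJ)/def2-SVP, M06-2X/def2-TZVP//B3LYP-D3(BJ)/def2-SVP raises the barrier, counted from the separated molecules, by 5.1 kcal/mol, both in electronic energy in the gas phase. What remains is the third single-point level: set against B3LYP-D3(BJ)/def2-SVP, ωB97M-V/def2-TZVP//B3LYP-D3(BJ)/def2-SVP raises the barrier, counted from the separated molecules, by 4.5 kcal/mol, both in electronic energy in the gas phase.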